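`[Pd:3]([Cl:1])(<-[P:5](C(C)(C)C)(C)C(C)(C)C)[C@@H:2]([CH2:6]c1c(C)cc(cc1C)Oc1cc(ccc1)Cn1ncnc1)C(=O)OC`

Our organic partner is a methyl ester whose alpha carbon, C2, sits on palladium, Pd3. C2 is bonded to C6, a methylene carrying a benzene ring with a methyl group on each side of the attachment point. An ether oxygen on that ring leads to a second benzene ring, and from there a further methylene links to a triazole through one of its nitrogens. Here is the step: `[Pd:3]([Cl:1])(<-[P:5](C(C)(C)C)(C)C(C)(C)C)[C@@H:2]([CH2:6]c1c(C)cc(cc1C)Oc1cc(ccc1)Cn1ncnc1)C(=O)OC>>[PdH:3]<-1(<-[P:5](C(C)(C)C)(C(C)(C)C)C)(<-[CH:6](c2c(cc(cc2C)Oc2cccc(c2)Cn2cncn2)C)=[CH:2]1C(OC)=O)[Cl:1]`. The step is the loss of a beta hydrogen from a palladium alkyl to the metal. Arrows in the drawing mark atoms through which ligands lend electrons to the metal, and arrows from neighbouring carbons stand for one side-on hold. The neural network potential OrbMol v2 gave the structures and energies. In the starting complex Pd3 carries di-tert-butylmethylphosphine and chloride. By the drawing, Pd3-H6 forms, and C6-H6 breaks; C6 joins Pd3 as part of the bound alkene. The ether and the triazole are spectators here, with none of their atoms on Pd3 at either end of the drawing.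

That leaves several things open. What is H6 doing before the step begins? The drawing leaves it out, but at the start H6 and C6 are already held by Pd3, an agostic contact. Where do the ligands lie around Pd3? On Pd3, C2 lies opposite P5 at the start and the former H6 opposite Cl1 at the end, and no rearranged form was computed. How does the new alkene sit? At the end the two groups on the bound alkene stand on opposite sides of the double bond.

Now the shape. How far has the hydrogen travelled by the saddle point? C6-H6 is 1.24 Å in the starting form and 1.64 Å at the top of the barrier. At the top of the barrier Pd3-H6 is 1.55 Å, in the final form 1.53 Å. How does the metal hold the two chain carbons along the way? Pd3-C6 passes from 2.28 Å in the starting form to 2.25 Å at the top of the barrier. Pd3-C2 stands at 2.15 Å at the top of the barrier, against 2.05 Å in the starting form and 2.29 Å in the final form. What happens to the link between those carbons? In the starting form C2-C6 is 1.47 Å, at the top of the barrier 1.41 Å, in the final form 1.36 Å. Do the phosphine and the chloride feel the change? Pd3-P5 is 2.35 Å in the starting form, 2.30 Å at the top of the barrier and 2.26 Å in the final form. Pd3-Cl1 passes from 2.32 Å in the starting form to 2.36 Å at the top of the barrier and to 2.41 Å in the final form.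

Then the energies, and what stands behind them. OrbMol v2 imitates ωB97M-V/def2-TZVPD, and a small network trained at that level on like steps corrected its electronic energies. Zero-point energy is not part of the electronic energies, while a hydrogen moves in this step. Counting starts at the starting form, in gas-phase electronic energy. The hydrogen reaches the metal by a climb of 1.8 kcal/mol to the saddle point. The barrier is that of one starting conformer. The step ends 3.8 kcal/mol below its start. One barrier of the step, forward or back, is near the error of the method. The remaining steps of the cycle were not computed.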